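In `Oc1cc(Cc2ccc(NC(=O)c3ccc(cc3)OC)c(c2)O)c[c:8]c1N(C(=O)c1ccc(OC)cc1)C[CH:2]=[CH2:3]>>c1c(O)c(ccc1Cc1cc(O)c2[c:8](c1)[CH2:3][CH:2]CN2C(=O)c1ccc(cc1)OC)NC(c1ccc(OC)cc1)=O`, C8 is the radical carbon of a benzene ring, right next to the ring carbon that bears the amide nitrogen. A hydroxyl group sits on the other side of that nitrogen-bearing carbon. The nitrogen also carries a para-methoxybenzoyl group and an allyl group, whose terminal carbon C3 is double-bonded to C2. C3-C8 forms, C3-C2 falls to a single bond, and the product has its radical at C2.

The reaction is a six-membered ring closure by an aryl radical onto an allyl group.

The forecaster reasoned that a reactive aryl radical trading a pi bond for a carbon-carbon sigma bond should give an early transition state. The forecaster expected C3-C8 to stay long there, somewhat tightened by the ring constraint. It reasoned that organising the short tether through nitrogen should be the main cost of the barrier. It expected that freezing the allyl rotations would add a further free-energy cost.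

The reactant shows C3-C2 measuring 1.32 Å at the path's start. The optimised transition state has C3-C8 measuring 2.33 Å at the saddle, alongside C3-C2 measuring 1.34 Å at the saddle. The product has C3-C8 at 1.51 Å in the path's last minimum, alongside C3-C2 measuring 1.49 Å at the path's end. For the new ring bond, the blind guess of 2.32 Å for C3-C8 at the transition state lay 0.01 Å too short.

For the energies, the zero is the minimum at the start of the path, in gas-phase free energy (Grimme's treatment of low modes, 1 atm and 298 K). Behind energies and geometries stands OrbMol v2 (a neural network potential).

The calculation puts the step at a barrier of 5.2 kcal/mol. The blind guess of 8.0 kcal/mol for the barrier lay 2.8 kcal/mol too high. For the whole step, the computed figure is a reaction energy of -37.6 kcal/mol from the first minimum to the last. The path was traced from a single initial conformer. The potential mimics ωB97M-V in def2-TZVPD.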